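Start with what the drawing shows. In `C/[N+:7]([CH2-:3])=[CH:8]\C#N` the positive N7 carries a methyl group and sits between two carbon ends: C3 is a bare methylene with the negative charge, and C8 bears a cyano group. The partner `C[C:4]#[CH:5]` is an alkyne with a methyl group on C4 and only a hydrogen on C5. To reach `C[N:7]1[CH2:3][CH:5]=[C:4](C)[C@@H:8]1C#N`, C8-C4 forms and C3-C5 forms, N7-C8 drops to a single bond, and C4-C5 drops to a double bond inside a five-membered ring.

The forecaster reasoned that this kind of dipole is very reactive, so that even a plain alkyne should meet only a small climb. It thought the cyano group would make the dipole somewhat less willing, and it expected an alkyne with nothing but a methyl group to be a poor partner. For the energy released, the forecaster argued that two strong carbon-carbon single bonds would replace one alkyne pi bond and the ylide pi system, and that the charge separation would vanish into a neutral amine. It expected a strongly negative reaction energy.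

Before any energy, the convention: barriers are counted from the separated molecules; unless something else is named they are given in electronic energy, in the gas phase, at ωB97M-V/def2-TZVP//B3LYP-D3(BJ)/def2-SVP. For the saddle point the calculation finds a barrier in electronic energy above the separated molecules at ωB97M-V/def2-TZVP//B3LYP-D3(BJ)/def2-SVP in the gas phase that comes to 3.3 kcal/mol. The blind forecast of 11.0 kcal/mol for the barrier in electronic energy above the separated molecules at ωB97M-V/def2-TZVP//B3LYP-D3(BJ)/def2-SVP in the gas phase came out 7.7 kcal/mol too high. Across the whole step the computed result is a -77.0 kcal/mol reaction energy in electronic energy between the separate, relaxed molecules of the two sides at ωB97M-V/def2-TZVP//B3LYP-D3(BJ)/def2-SVP in the gas phase. On that side of the ledger, the blind forecast of -72.0 kcal/mol for the reaction energy in electronic energy between the separate, relaxed molecules of the two sides at ωB97M-V/def2-TZVP//B3LYP-D3(BJ)/def2-SVP in the gas phase came out 5.0 kcal/mol too high.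

The same saddle point can be quoted in other kinds of energy. With vibrations at rest counted in, going from electronic energy to electronic energy with zero-point energy at B3LYP-D3(BJ)/def2-SVP in the gas phase raises the barrier, counted from the separated molecules, by 1.4 kcal/mol. The enthalpy of activation is the heat content of the transition state minus that of the starting materials, thermal energy of motion included. Here going from electronic energy to enthalpy at B3LYP-D3(BJ)/def2-SVP in the gas phase moves the barrier, counted from the separated molecules, by 0.8 kcal/mol, which counts as about the same. The free energy is another matter: going from electronic energy to free energy (harmonic, 1 atm) at B3LYP-D3(BJ)/def2-SVP in the gas phase raises the barrier, counted from the separated molecules, by 12.7 kcal/mol. Treating the soft vibrations with more care, one obtains a barrier in free energy (low modes after Grimme, 1 atm) above the separated molecules at ωB97M-V/def2-TZVP//B3LYP-D3(BJ)/def2-SVP in the gas phase that comes to 16.2 kcal/mol. Changing the standard state as well leaves a barrier in free energy (low modes after Grimme, 1 M) above the separated molecules at ωB97M-V/def2-TZVP//B3LYP-D3(BJ)/def2-SVP in the gas phase that comes to 14.3 kcal/mol.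

Then there is the question of where the count begins. The two molecules can stick to each other ahead of reacting, and from that starting point the computed climb is a barrier in electronic energy above the complex of the two partners at ωB97M-V/def2-TZVP//B3LYP-D3(BJ)/def2-SVP in the gas phase that comes to 8.4 kcal/mol. In free energy the same zero gives a barrier in free energy (low modes after Grimme, 1 atm) above the complex of the two partners at ωB97M-V/def2-TZVP//B3LYP-D3(BJ)/def2-SVP in the gas phase that comes to 10.5 kcal/mol.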